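Start with the drawing: `CO/[CH:7]=[CH:4]\[O:8][CH2:3][C:9]#[CH:5]>>CO[C@H:7]([CH:5]=[C:9]=[CH2:3])[CH:4]=[O:8]`. On the left, C7 carries a methoxy group and one hydrogen, and its neighbour C4 carries O8 and one hydrogen. C7 and C4 are joined by a double bond, with the methoxy group and O8 cis across it. O8 is an ether oxygen, and its other bond goes to C3, a methylene carbon. C3 is attached to C9, and C9 and C5 are the two carbons of a terminal alkyne; C5 holds the alkyne hydrogen. So C7, C4, O8, C3, C9 and C5 make an open chain, with a double bond at one end, a triple bond at the other, and O8-C3 as its middle bond.

Now the right side. C7 is joined to C5, a bond absent on the left. O8 has lost C3 and is now the oxygen of an aldehyde, with C4 as the aldehyde carbon. C3, C9 and C5 make up an allene: C3 is a terminal methylene carbon, C9 is the middle carbon, and C5 carries one hydrogen and ties the allene to C7.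

Bond by bond: C7-C5 forms and O8-C3 breaks, in the same step. C4-O8 rises to a double bond, C3-C9 rises to a double bond, and C7-C4 drops to a single bond. C9-C5 is triple on the left and double on the right. C7 now bears four different substituents: the methoxy group, hydrogen, C4 and C5. At the transition state the reacting atoms form a ring of six atoms. How high is the barrier for this step?

Energies are electronic, at B3LYP-D3(BJ)/def2-SVP; the barrier is counted from the minimum at the reactant end of the path; each number in a solvent rests on single points at the gas-phase geometries and is set against the gas phase; 0.5 kcal/mol or less counts as about the same. The calculation gives a barrier of 25.2 kcal/mol in the gas phase. The conductor-like model raises the barrier by 0.2 kcal/mol in acetonitrile and raises it by 0.1 kcal/mol in toluene: both count as about the same as in the gas phase. SMD leaves the barrier unchanged to the tenth of a kcal/mol in acetonitrile and lowers it by 0.4 kcal/mol in toluene: both count as about the same as in the gas phase. Which of the two continuum models is used, the conductor-like one or SMD, moves the barrier by no more than 0.5 kcal/mol for either solvent. By charge is meant the IAO charge. The labelled atoms are, as drawn, the chain C7, C4, O8, C3, C9 and C5: C7-C5 forms, O8-C3 breaks, and C4-O8, C3-C9, C7-C4 and C9-C5 change their order. The labelled atoms bear 0.24 e more charge, whatever its sign, at the transition state than at the reactant end of the path. Of every 100 steps computed alike whose labelled atoms bear over 0.10 e more charge, signs aside, at the transition state, acetonitrile in the conductor-like model lowers the barrier in 64, leaves it about the same in 20 and raises it in 16: this step is one of the 20 with about the same barrier; in SMD acetonitrile leaves this step's barrier about the same.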